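`CC(=O)[C:6]#[N+:2][O-:5].CN(C)/[CH:9]=[CH:1]/C#N`

C6-C1 and O5-C9 are the two bonds to make in `CC(=O)[C:6]#[N+:2][O-:5].CN(C)/[CH:9]=[CH:1]/C#N>>CC(=O)[C:6]1=[N:2][O:5][C@@H:9](N(C)C)[C@@H:1]1C#N`. No bond breaks in the drawing: every pair of atoms joined on the left stays joined on the right.

Start with the left side. `CC(=O)[C:6]#[N+:2][O-:5]` is a nitrile oxide with an acetyl group on its carbon. C6 is triple-bonded to N2, N2 carries a formal plus, and O5, single-bonded to N2, carries a formal minus. That gives a three-atom unit with C6 at one end and O5 at the other. The partner, `CN(C)/[CH:9]=[CH:1]/C#N`, is an alkene with one hydrogen on each carbon: the dimethylamino group sits on C9 and the cyano group on C1, drawn trans across the C1-C9 double bond.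

Now join the ends. The pairing as drawn is specific: C6 bonds to C1, the carbon with the cyano group, and O5 bonds to C9, the carbon with the dimethylamino group. The product `CC(=O)[C:6]1=[N:2][O:5][C@@H:9](N(C)C)[C@@H:1]1C#N` has a five-membered ring, running C6, N2, O5, C9, C1 and back to C6. C1-C9 drops to a single bond, and C6-N2 drops to a double bond. N2-O5 is drawn single on both sides. The formal charges on N2 and O5 are gone. The acetyl group stays on C6, which is now a ring carbon, and C9 and C1 are both stereocentres as drawn. At the saddle point of this step the reacting atoms form a ring of five atoms. How high is that saddle point?

Energies are electronic, at B3LYP-D3(BJ)/def2-SVP; the barrier is counted from the complex of the two partners; each number in a solvent rests on single points at the gas-phase geometries and is set against the gas phase; 0.5 kcal/mol or less counts as about the same. For this ring closure the calculation finds a barrier of 13.4 kcal/mol in the gas phase. In acetonitrile the conductor-like model lowers the barrier by 2.2 kcal/mol and SMD lowers it by 1.6 kcal/mol. In toluene the conductor-like model lowers the barrier by 1.2 kcal/mol and SMD lowers it by 0.3 kcal/mol: the second counts as about the same as in the gas phase. Of the two solvents in the conductor-like model, acetonitrile gives the lower barrier, by 1.0 kcal/mol. In the drawn product the acetyl group on C6 and the cyano group on C1 stand on neighbouring ring atoms. By charge is meant the IAO charge. The labelled atoms are C6, N2 and O5 of the nitrile oxide and C9 and C1 of the alkene; at them C6-C1 and O5-C9 form, C1-C9 drops to a single bond and C6-N2 drops to a double bond, while N2-O5 is drawn single on both sides. Signs aside, the labelled atoms bear 0.15 e less charge at the transition state than at the reactant end of the path. Take 100 steps computed alike whose labelled atoms bear over 0.10 e less charge, signs aside, at the transition state: acetonitrile in the conductor-like model lowers the barrier in 31 of them, leaves it about the same in 37 and raises it in 32; this step is among the 31 with the lower barrier; in SMD acetonitrile lowers this step's barrier.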